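`C[N:6](C)[C@@:9]1(CC2CCCC2)[N:3]=[N:7]1`

Which bonds have to be broken here, and which made? Take C9-N3 and C9-N7 and find them in the reaction as drawn: `C[N:6](C)[C@@:9]1(CC2CCCC2)[N:3]=[N:7]1>>C[N:6](C)[C:9]CC1CCCC1.[N:3]#[N:7]`. The step drawn here, read from left to right, is a loss of dinitrogen from a diazirine to a carbene.

What do you have on the left? One molecule, `C[N:6](C)[C:9]1(CC2CCCC2)[N:3]=[N:7]1`, a diazirine with a three-membered ring. Its ring atoms are C9, N3 and N7, and N3-N7 is drawn as a double bond. What sits on C9 beyond the ring? The dimethylamino nitrogen N6 and a methylene group, and that methylene carries a cyclopentane ring. Now look at the right, where you have two molecules. The first is the carbene `C[N:6](C)[C:9]CC1CCCC1`. The second is dinitrogen, `[N:3]#[N:7]`, made of N3 and N7 alone. Which bonds are gone? C9-N3 and C9-N7 both break, and you find neither on the product side. Which bond is new? Between atoms that were apart, none: N3 and N7 were already joined in the ring, and N3-N7 is drawn as a triple bond on the right. A formal charge is drawn on none of the atoms, on either side. Count the bonds at C9: four in the diazirine, two in the carbene.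

In this class one molecule becomes two; the geometries, the harmonic frequencies and the energies all come from one level, B3LYP-D3(BJ)/def2-SVP in the gas phase; both reaction energies are taken between the separate, relaxed molecules of the two sides, the reactant side's energy being taken off the product side's; free energies are for ideal gases at 298.15 K, each species at 1 atm. For this step the calculation gives a reaction energy of -14.1 kcal/mol in electronic energy and of -27.2 kcal/mol in free energy: its correction is -13.1 kcal/mol. One molecule ends as two, so vibration has turned into free motion: the entropy term alone comes to -11.0 kcal/mol; beside the entropy term stands -2.1 kcal/mol of zero-point energy and thermal enthalpy. Over 8,144 computed steps of every class in which one molecule becomes two (up to 24 non-hydrogen atoms), -15.1 kcal/mol is the median correction, and from -17.1 kcal/mol to -13.3 kcal/mol lie four in five; without a class to go by, the estimate is the electronic reaction energy less 15.1 kcal/mol, give or take 2.0 kcal/mol. The margin is too narrow for some kinds of splitting, though, which take off about 18 kcal/mol. Set apart as this class, 107 counted steps show a median correction of -14.3 kcal/mol, with -14.8 kcal/mol to -12.9 kcal/mol for four in five; this step lies inside that range. Knowing the class sharpens the estimate: take 14.3 kcal/mol off the electronic reaction energy of a further step to reach the one in free energy, margin 1.4 kcal/mol (how far that range reaches from its median); both margins are on the correction between the two kinds of energy, neither on the level's own error. On this step, by the count of molecules alone, -14.1 kcal/mol less 15.1 kcal/mol gives -29.2 kcal/mol, 2.0 kcal/mol from the computed -27.2 kcal/mol: inside the count's margin of 2.0 kcal/mol. By the class's median, -14.1 kcal/mol less 14.3 kcal/mol, the estimate for this step is -28.4 kcal/mol: a gap of 1.2 kcal/mol to the computed -27.2 kcal/mol, inside the class's margin of 1.4 kcal/mol; the nearer estimate is the class's. With the geometries unchanged, a better level, ωB97M-V/def2-TZVP, gives this step an electronic reaction energy of -20.2 kcal/mol.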